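`c1ccc([N+:2](=[CH2:6])[O-:4])cc1.FC(F)(F)[C:3]#[CH:7]>>FC(F)(F)[C:3]1=[CH:7][O:4][N:2](c2ccccc2)[CH2:6]1`

`CC[N+:2](=[CH2:6])[O-:4].FC(F)(F)[C:3]#[CH:7]>>CC[N:2]1[CH2:6][C:3](C(F)(F)F)=[CH:7][O:4]1`

Each of the two reactions drawn here, read from left to right, is a 1,3-dipolar cycloaddition of a nitrone to an alkyne.

The phenyl member and the ethyl member share the same alkyne and the same reacting atoms in the nitrone. The alkyne is a terminal one: C7 carries a hydrogen, and C3 carries a trifluoromethyl group. In the nitrone, a methylene carbon, C6, is doubly bonded to a nitrogen, N2, which bears a formal positive charge. N2 is also bonded to O4, which bears a formal negative charge. Two bonds form in each reaction: C6-C3 and O4-C7. In the same step, C6-N2 drops to a single bond and C3-C7 drops to a double bond; no bond breaks. The one group that is changed sits on N2: a phenyl ring in the phenyl member, attached through a ring carbon, and an ethyl group in the ethyl member, attached through its methylene carbon. N2 gains no new bond of its own, and it stands directly next to C6 and O4, each of which gains one. Each product is a neutral five-membered ring that runs N2, C6, C3, C7, O4, with O4 still bonded to N2. The trifluoromethyl group remains on C3 in the ring, and the phenyl or ethyl group remains on N2, outside the ring.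

No lower barrier is named where the two lie within 1.0 kcal/mol; all barriers here are electronic energies in the gas phase; the two barriers have one kind of zero: the separated molecules; each structure is the one optimised at B3LYP-D3(BJ)/def2-SVP, whatever the level of its energy. At M06-2X/def2-TZVP the calculation gives 6.0 kcal/mol for the phenyl member and 7.0 kcal/mol for the ethyl member, a gap of 1.0 kcal/mol: too close to call. The barriers at ωB97M-V/def2-TZVP are 5.1 kcal/mol for the phenyl member and 6.6 kcal/mol for the ethyl member: the phenyl member has the lower one, by 1.5 kcal/mol. With the change of level the phenyl member's barrier moves by -0.9 kcal/mol and the ethyl member's by -0.4 kcal/mol; the gap, the ethyl member's barrier less the phenyl member's, goes from +1.0 kcal/mol to +1.5 kcal/mol: a move of 0.5 kcal/mol. With 292 pairs of 296 reactions of this class counted, the sizes of the moves have these medians: 1.2 kcal/mol for a barrier, 0.2 kcal/mol for a gap; for eight of ten gaps the move is 0.3 kcal/mol or less; of the 196 pairs whose gap is called at M06-2X/def2-TZVP, the order is kept at ωB97M-V/def2-TZVP by 182, turned round by none and too close to call for 14; this pair is one of those counted. When a further pair of the class is taken up, the gap at ωB97M-V/def2-TZVP is usually found within 0.3 kcal/mol of the gap at M06-2X/def2-TZVP; a barrier by itself moves by 1.2 kcal/mol in the median, at least twice as far as a gap (0.2 kcal/mol); these numbers leave aside how near either level comes to the truth. For this pair the gap's move is 0.5 kcal/mol: beyond the 0.3 kcal/mol of eight in ten; and an order that cannot be called at M06-2X/def2-TZVP is called at ωB97M-V/def2-TZVP: the lower barrier is the phenyl member's.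

How often such an estimate holds was counted on some computed cases of the class; for further cases it may hold less often.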